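In `C[C@H:7](c1ncco1)[OH:5].C1C[C:6](=[O:3])C1>>C[C:7](c1ncco1)=[O:5].C1C[CH:6]([OH:3])C1`, the carbon C7 on the left carries a methyl group, the hydrogen H7, the oxygen O5 and an oxazole ring joined through the ring carbon between its nitrogen and oxygen, and O5 in turn carries H5. The partner on the right is a ketone in a four-membered carbon ring. Its carbonyl carbon C6 bears O3 and two ring methylene groups. As drawn, from left to right, this step is an uncatalysed transfer of two hydrogens from an alcohol to a carbonyl group. As drawn, H7-C7 and O5-H5 break, H7-C6 and H5-O3 form, C7-O5 rises to a double bond and C6-O3 drops to a single bond.

The forecaster reasoned that the shift of H7 would be the costly motion with no metal or acid to polarise the carbonyl group. It reasoned that the ring on C7 would make H7 less hydridic. The forecaster thought that C6 would be eager to become tetrahedral. The reaction should then be close to thermoneutral, and the transition state should sit near the middle of the path. H5 was expected to slide early from O5 towards O3, so that the change in O5-H5 would run ahead of the change in H7-C6. The forecaster pictured one transition state with the path running in two stages.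

For the calculation, the level is B3LYP-D3(BJ)/def2-SVP in the gas phase, the energies are given in electronic energy and a barrier is counted from the complex of the two partners, unless something else is named. Bond orders are Wiberg bond orders in the IAO basis. For H7 and H5, at 1% of the stretch of the path in which the bonds change, the electronic energy at B3LYP-D3(BJ)/def2-SVP in the gas phase is 15.6 kcal/mol above the complex of the two partners, with H7-C6 at 1.80 Å (bond order 0.06), H5-O3 at 1.67 Å (0.10), H7-C7 at 1.10 Å (0.85), O5-H5 at 0.98 Å (0.77).

Where along this stretch does the transition state lie? 47% of the stretch of the path in which the bonds change lies before the transition state. The blind forecast that the transition state would be central holds: at the transition state the four forming and breaking bonds stand, on average, at 48% of their change in bond order; under 40% counts as early and over 60% as late, so it is central; the per cent of the stretch measures something else, the place on the way.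

How do the bonds at each hydrogen compare there? H7-C7 and H7-C6 are about equally far along at the transition state, and at the transition state, H5-O3 and O5-H5 are about equally far along.

How high does the transition state stand? The calculation yields a barrier of 39.6 kcal/mol above the complex of the two partners, in electronic energy at ωB97M-V/def2-TZVP//B3LYP-D3(BJ)/def2-SVP in the gas phase. The path itself has a barrier of 33.3 kcal/mol above the complex of the two partners, in electronic energy at B3LYP-D3(BJ)/def2-SVP in the gas phase. The blind forecast of 37.0 kcal/mol for the barrier in electronic energy above the complex of the two partners at B3LYP-D3(BJ)/def2-SVP in the gas phase proved 3.7 kcal/mol too high.

Next, for H7 and H5, at 77% of the stretch of the path in which the bonds change, the electronic energy at B3LYP-D3(BJ)/def2-SVP in the gas phase is 18.7 kcal/mol above the complex of the two partners, with H7-C6 at 1.11 Å (bond order 0.83), H5-O3 at 0.98 Å (0.74), H7-C7 at 1.72 Å (0.09), O5-H5 at 1.57 Å (0.13). The point at 77% of that stretch is not the path's end: its energy stands 15.2 kcal/mol above the minimum at the product end of the path. The two ends of the path differ by a reaction energy that comes to 3.5 kcal/mol between the minima at the two ends of the path, in electronic energy at B3LYP-D3(BJ)/def2-SVP in the gas phase. At this level, the reaction comes out more uphill than the forecast of a nearly thermoneutral step.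

Do the two bonds that break change together or one after the other? Along the path H7-C7 and O5-H5 change together. Turning to O5-H5 and H7-C6, the blind forecast that O5-H5 would change before H7-C6 along the path stays open: the calculation does not settle it. For the shape of the whole path, the forecast that the path would run in two stages does not hold: the path has a single stage.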